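Look at the atoms that will react in `C[N+:9](=[CH2:7])[N-:8]C(=O)C(F)(F)F`. N9 carries a methyl group and a formal positive charge, and it is double-bonded to the methylene end, C7. Its neighbour N8 carries a formal negative charge and the trifluoroacetyl group. Now turn to `CO[C:4]#[C:2]C`. Its triple bond joins C4, which carries the methoxy group, to C2, which carries a methyl group.

What happens when these two meet? Here is the step as drawn: `C[N+:9](=[CH2:7])[N-:8]C(=O)C(F)(F)F.CO[C:4]#[C:2]C>>CO[C:4]1=[C:2](C)[N:8](C(=O)C(F)(F)F)[N:9](C)[CH2:7]1`.

As drawn, from left to right, this step is a 1,3-dipolar cycloaddition of an azomethine imine to an alkyne.

Which bonds change? Two bonds form: C7-C4 and N8-C2. In the drawing, C7-N9 drops to a single bond and C4-C2 drops to a double bond. Count the ring of the product and you get five atoms: C4, C2, N8, N9 and C7.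

The saddle point and the minima on both sides were optimised at B3LYP-D3(BJ)/def2-SVP, and every other level you meet here is a single point on those structures. That leaves two questions open. How high is the barrier at each level, and how far apart do the levels put it?

For the energies that follow, here the level is B3LYP-D3(BJ)/def2-SVP in the gas phase, energies are told in electronic energy and a barrier is measured from the separated molecules, save where something else is named. On those terms, the step has a barrier that comes to 5.2 kcal/mol above the separated molecules, in electronic energy at B3LYP-D3(BJ)/def2-SVP in the gas phase.

What do you get if you keep the functional and swap the basis set? That single point yields a barrier that comes to 3.6 kcal/mol above the separated molecules, in electronic energy at B3LYP-D3(BJ)/6-31G(d)//B3LYP-D3(BJ)/def2-SVP in the gas phase.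

And with a different functional on the original basis set? Now the step has a barrier that comes to 8.6 kcal/mol above the separated molecules, in electronic energy at ωB97X-D/def2-SVP//B3LYP-D3(BJ)/def2-SVP in the gas phase.

What about that second functional with a third basis set? This single point yields a barrier that comes to 10.6 kcal/mol above the separated molecules, in electronic energy at ωB97X-D/6-311+G(d,p)//B3LYP-D3(BJ)/def2-SVP in the gas phase.

Now look at the product side. For the two molecules going over to the ring, the calculation has a reaction energy that comes to -65.4 kcal/mol between the separate, relaxed molecules of the two sides, in electronic energy at B3LYP-D3(BJ)/def2-SVP in the gas phase.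

Take the other levels in the same order. The next entry is a reaction energy that comes to -66.0 kcal/mol between the separate, relaxed molecules of the two sides, in electronic energy at B3LYP-D3(BJ)/6-31G(d)//B3LYP-D3(BJ)/def2-SVP in the gas phase. Then come a reaction energy that comes to -71.4 kcal/mol between the separate, relaxed molecules of the two sides, in electronic energy at ωB97X-D/def2-SVP//B3LYP-D3(BJ)/def2-SVP in the gas phase and a reaction energy that comes to -64.5 kcal/mol between the separate, relaxed molecules of the two sides, in electronic energy at ωB97X-D/6-311+G(d,p)//B3LYP-D3(BJ)/def2-SVP in the gas phase.

Back to the barrier: how large is each shift, set against the level of the geometry? For the swap of basis set, from B3LYP-D3(BJ)/def2-SVP to B3LYP-D3(BJ)/6-31G(d)//B3LYP-D3(BJ)/def2-SVP the barrier, counted from the separated molecules, falls by 1.6 kcal/mol; both barriers are in electronic energy in the gas phase. For the second functional on the original basis set, from B3LYP-D3(BJ)/def2-SVP to ωB97X-D/def2-SVP//B3LYP-D3(BJ)/def2-SVP the barrier, counted from the separated molecules, rises by 3.4 kcal/mol; both barriers are in electronic energy in the gas phase. Finally, with the third basis set, from B3LYP-D3(BJ)/def2-SVP to ωB97X-D/6-311+G(d,p)//B3LYP-D3(BJ)/def2-SVP the barrier, counted from the separated molecules, rises by 5.4 kcal/mol; both barriers are in electronic energy in the gas phase.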